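Take the reaction as drawn, `O=[C:4]1[CH:3]=[C:2](F)[C@@H:1]1F>>O=[C:4]=[CH:3]/[C:2](F)=[CH:1]\F`, and look at the groups on and next to the atoms that react. What sits on C1? One fluorine and one hydrogen, and C1 is a stereocentre as drawn. Its neighbour C2 carries the second fluorine, C3 carries a hydrogen, and C4 is the carbonyl carbon, doubly bonded to its oxygen.

The step drawn here, read from left to right, is an electrocyclic ring opening of a cyclobutenone to a vinylketene.

Now walk round the cyclobutenone `O=[C:4]1[CH:3]=[C:2](F)[C@@H:1]1F` with me. You find a ring of four carbons: C4 is joined to C3, C3 to C2 by the ring's double bond, C2 to C1, and C1 back to C4. The two fluorines therefore stand on adjacent ring atoms, and the carbonyl carbon stands next to the carbon that bears the hydrogen and the fluorine.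

Which bond is lost? C4-C1 breaks, and that is the one bond that breaks. And how many bonds form between atoms that were apart? None: the two drawings hold the same atoms, and the other three changes lie along the chain of carbons that remains. C4-C3 rises to a double bond. C2-C1 rises to a double bond. C3-C2 drops to a single bond.

What is new in the vinylketene `O=[C:4]=[CH:3]/[C:2](F)=[CH:1]\F`? The ring is gone, C4 now bears two double bonds, one to its oxygen and one to C3, and the two fluorines stand on the two carbons of the new double bond. C1 is no longer a stereocentre.

The geometries come from B3LYP-D3(BJ)/def2-SVP; the barriers, electronic energies in the gas phase, count from the reactant at its lowest located minimum.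

This step's barrier is 30.0 kcal/mol at B3LYP/def2-SVP and 29.6 kcal/mol at B3LYP-D3(BJ)/def2-SVP: it moves by -0.4 kcal/mol.

That move has a median of -0.5 kcal/mol in its class (578 steps computed alike) and runs from -1.3 kcal/mol to +0.1 kcal/mol in eight of ten: this step lies inside that span.

The class's median move, -0.5 kcal/mol, is small: what counts on a next step of this class computed alike is the allowance: the barrier at B3LYP/def2-SVP with the median added came within 0.8 kcal/mol of the barrier at B3LYP-D3(BJ)/def2-SVP in eight of ten or more of these steps.

This step's own sum, 29.5 kcal/mol, misses its barrier at B3LYP-D3(BJ)/def2-SVP by 0.1 kcal/mol: within the allowance.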